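Through this step every bond stays in place, every ring stays whole, and start and end are drawn alike. The two structures to compare are `c1(C(C)C)c[c:1]([c:8]([cH:9]c1)-[n:2]1[c:4]2[n:6]c(CC)n(Cc3ccccc3)c2c(C)[n:7]1)[Br:3]`, molecule A, and `c1[c:18]([c:12](-[n:17]2[c:13]3[n:16]c(nc(c3n[n:11]2)-c2ccccc2C(F)(F)F)C)[c:15]([Br:14])cc1OC)[O:10]C`, molecule B. Each shows the passage of two linked aromatic rings through a common plane. In both, the axis joins a ring nitrogen to a carbon of a benzene ring, and that nitrogen belongs to a five-membered ring fused to a second ring. The neural network potential OrbMol v2 yielded structures and energies. The drawings part in that second ring: molecule A has a five-membered partner carrying ethyl and benzyl groups, and molecule B has a six-membered partner with two ring nitrogens, carrying a methyl group and a phenyl ring with a trifluoromethyl group. Opposite the axis, the benzene ring holds an isopropyl group in molecule A and a methoxy group in molecule B.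

Which atoms flank each axis? Of the four atoms beside the axis of molecule A, N7 is bare, C4 belongs to a fused ring, C9 bears a hydrogen and C1 bears a bromine. Of the four atoms beside the axis of molecule B, C15 bears a bromine, C18 bears a methoxy group, C13 belongs to a fused ring and N11 is bare. The benzene side therefore deserves the closest reading, at C9 and C18.

Start with the first drawing, where the bond C4-N6 places a ring nitrogen on the fused side and H9 sits on C9. In the flat form of molecule A C4 lines up with C9, and N7 with C1. At the saddle point the twist of one ring against the other of molecule A comes to 0°; it is about 65° in the form it leaves and about 50° in the form it reaches. The dihedral angle C4-N2-C8-C1 of molecule A measures 180° at the transition state. Where C4 of molecule A passes C9, the nearest approach is N6···H9 at 2.23 Å. Where N7 of molecule A passes C1, N7···Br3 closes to 3.00 Å in the transition structure. N2-C8 of molecule A keeps the value 1.41 Å from start to end. In the form it leaves the angle N2-C8-C9 of molecule A is 119°, at the saddle point 116°, in the form it reaches 119°.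

Now take the second drawing, where the bonds C13-N16 and C18-O10 set a ring nitrogen and a methoxy oxygen on the same edge. Going through the plane brings C13 of molecule B past C18 and N11 past C15. At the saddle point the twist of one ring against the other of molecule B comes to 1°; it is about 80° in the form it leaves and about 80° in the form it reaches. The torsion C13-N17-C12-C15 of molecule B measures 179° in the transition structure. Where C13 of molecule B passes C18, the nearest approach is N16···O10 at 2.52 Å. Where N11 of molecule B passes C15, the nearest approach is N11···Br14 at 2.84 Å. At the saddle point N17-C12 of molecule B comes to 1.45 Å; it is 1.41 Å in the form it leaves and 1.41 Å in the form it reaches. The angle N17-C12-C18 of molecule B goes from 119° in the form it leaves to 120° at the saddle and to 119° in the form it reaches.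

Energies come next. The zero is the first minimum, with gas-phase electronic energy. The profiles give a climb of 2.8 kcal/mol to the saddle point for molecule A and a saddle point 22.4 kcal/mol above the start for molecule B. Each barrier comes from one starting conformer only. Each path then descends to its partner form. The end minus the start of molecule A is 0.1 kcal/mol, too little to call one the lower. The end minus the start of molecule B is 0.2 kcal/mol, too little to call one the lower. Both profiles come from one common treatment. The potential was fitted to ωB97M-V with def2-TZVPD. Each path runs from one form through the plane to its partner. Each molecule has a single computed transition state here, and others may exist. Set side by side, the two climbs give the answer to the comparison. Molecule B has the higher barrier, 19.6 kcal/mol above that of molecule A. The partner rings and the groups at C9 and C18 both change between the drawings. These are different molecules, so a gap in barrier need not come from the axis alone.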